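One bond has to be made in `COc1cccc(-c2cn[c:2]([N:3]=[N+:5]=[N-:6])[n:9]c2)c1>>COc1cccc(-c2cn[c:2]3[n:3][n:5][n:6][n:9]3c2)c1`, namely N9-N6, and no bond is drawn as broken. The step drawn here, read from left to right, is an azide-tetrazole ring closure. The reactant `COc1cccc(-c2cn[c:2]([N:3]=[N+:5]=[N-:6])[n:9]c2)c1` is a pyrimidine: a six-membered ring with two nitrogen atoms, N9 among them, one on either side of C2. C2 carries no hydrogen; its third partner is N3, the attached end of an azide group, a chain of the three nitrogen atoms N3, N5 and N6. The drawing places a formal positive charge on N5 and a formal negative charge on N6, the free end of the chain. N9 has two neighbours in the reactant, C2 and a ring carbon bearing hydrogen, and it carries no substituent. The ring carbon para to C2 bears a phenyl ring, which has a methoxy group meta to that link. The product `COc1cccc(-c2cn[c:2]3[n:3][n:5][n:6][n:9]3c2)c1` is a fused tetrazole with no formal charges in its drawing. The new bond N9-N6 closes a five-membered ring of C2, N3, N5, N6 and N9, one carbon and four nitrogen atoms. This ring shares C2 and N9 with the six-membered ring, and N9 now has three ring neighbours: C2, N6 and the carbon bearing hydrogen. C2-N3, a single bond in the azide as drawn, gains double-bond character in the new ring. Each reaction energy is taken between the reactant and the product, each at its lowest located minimum; only the level of the energy changes: the geometries are those of B3LYP-D3(BJ)/def2-SVP; the comparison is of electronic energies in the gas phase. This step's reaction energy reads 5.9 kcal/mol at B3LYP-D3(BJ)/def2-SVP and 0.6 kcal/mol at ωB97M-V/def2-TZVP; the shift is -5.3 kcal/mol. Over 401 counted steps of this class, the shift has a median of -5.7 kcal/mol, eight of ten from -6.2 kcal/mol to -5.1 kcal/mol; this step, one of those counted, lies inside that span. For a further step of this class, the reaction energy at ωB97M-V/def2-TZVP is estimated as the one at B3LYP-D3(BJ)/def2-SVP less 5.7 kcal/mol, with a margin of 0.6 kcal/mol, that span's farthest reach from its median; it is the shift's spread that the margin measures: how near either level comes to the true value is another matter. On this step: 5.9 kcal/mol less 5.7 kcal/mol gives 0.2 kcal/mol; the value computed at ωB97M-V/def2-TZVP is 0.6 kcal/mol; 0.4 kcal/mol apart, inside the margin.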